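What sits on and next to the atoms that react? In `C[C:3]#[N+:7][CH2-:6].C[C:1]#[C:4]Br>>C[C:3]1=[N:7][CH2:6][C:4](Br)=[C:1]1C`, one methyl group stands on C3 and another on C1, a bromine stands on C4, and C6 is a methylene end with two hydrogens.

The step drawn here, read from left to right, is a 1,3-dipolar cycloaddition of a nitrile ylide to an alkyne.

Which atoms does each molecule bring? The ylide `[CH2-:6][N+:7]#[C:3]C` brings a chain of three atoms, C3, N7 and C6, in that order. C3 is triply bonded to N7, N7 carries the formal positive charge, and C6 carries the formal negative charge. The alkyne `C[C:1]#[C:4]Br` brings C1 and C4, joined by a triple bond. Neither of these two carbons carries a hydrogen: each has one substituent, the methyl group on C1 and the bromine on C4.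

Which bonds form? Two, both between the molecules, and no bond breaks as drawn. C3-C1 forms, joining the methyl-bearing carbon of the ylide to the methyl-bearing carbon of the alkyne. C6-C4 forms, joining the methylene end to the bromine-bearing carbon.

What becomes of the two triple bonds? C1-C4 is a triple bond in the alkyne and a double bond in the product. The triple bond of the ylide is likewise drawn as a carbon-nitrogen double bond in the product, and the drawing there has no formal charges.

What is new in the product? The molecule `CC1=NCC(Br)=C1C` has a five-membered ring of four carbons and one nitrogen. The bromine and both methyl groups stay on their carbons, and the methylene group now stands in the ring.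

Geometries from B3LYP-D3(BJ)/def2-SVP; on them electronic energies in the gas phase, barriers from the separated molecules.

The barrier of this step: 12.7 kcal/mol at B3LYP/def2-SVP; 6.5 kcal/mol at B3LYP-D3(BJ)/def2-SVP; the move, -6.2 kcal/mol.

That move has a median of -6.4 kcal/mol in its class (50 steps computed alike) and runs from -11.5 kcal/mol to -5.5 kcal/mol in eight of ten: this step lies inside that span.

The barrier at B3LYP/def2-SVP with the class's median added came within 5.1 kcal/mol of the barrier at B3LYP-D3(BJ)/def2-SVP in eight of ten or more of these steps: allow for as much on a next step of the class.

This step's own sum, 6.3 kcal/mol, misses its barrier at B3LYP-D3(BJ)/def2-SVP by 0.2 kcal/mol: within the allowance; taken as it is, the barrier at B3LYP/def2-SVP misses that at B3LYP-D3(BJ)/def2-SVP by 6.2 kcal/mol; this step is itself among the 50 steps counted.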